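What actually happens to the bonds in `c1coc(S[C:4]([O:7][CH2:3][CH:1]=[CH2:5])=[S:9])n1>>c1coc(S[C:4](=[O:7])[S:9][CH2:5][CH:1]=[CH2:3])n1`, and how high is the climb?

Start with the two bonds that define the change: S9-C5 forms and O7-C3 breaks. Now look at the atoms around them. C3 is a methylene carbon on O7, joined through C1 to the terminal carbon C5. C4 holds O7 and S9, and it also carries a sulfur atom that links it to a five-membered ring containing one oxygen and one nitrogen. Compare the two drawings and four more bonds change: C4-O7 rises to a double bond, S9-C4 drops to a single bond, C3-C1 rises to a double bond, and C1-C5 drops to a single bond.

The step drawn here, read from left to right, is a concerted [3,3] rearrangement of an O-allylic thiono compound to the S-allylic thiolo compound.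

Before we grade any bonds, note that the charges are IAO charges and the bond orders are of Wiberg's kind, in the IAO basis, at B3LYP-D3(BJ)/def2-SVP. That leaves some open questions. How long are the two key bonds at the saddle point? Which of them has come further? Where does that point lie between the two ends?

The reacting atoms form a ring of six atoms there, in a boat shape. The optimised structure, with a single imaginary frequency of 317i cm-1, has S9-C5 at 2.74 Å and O7-C3 at 1.95 Å at the transition state. For comparison, the ends of the path offer an O7-C3 distance of 1.45 Å at the reactant end of the path and an S9-C5 distance of 1.85 Å at the product end of the path.

Now for progress. O7-C3 has made 57% of its change in bond order at the transition state, while S9-C5 has made 24% of its change in bond order. As for the sequence, along the path S9-C5 lags behind O7-C3. The calculation assigns the pair a synchronicity of 0.59 at the transition state. On the position of the saddle point, this is a central transition state.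

What about the bonds that shift between single and double? The saddle point has a C4-O7 bond order of 1.47 at the transition state and an S9-C4 bond order of 1.43.

Does charge gather on O7 as its bond to C3 opens? O7 has -0.29 e on O7 at the reactant end of the path, then -0.38 e on O7 at the transition state.

Does anything stop along the way? In this calculation, the path runs in one stage.

That leaves the height and the end point. For these, read every energy as electronic energy at ωB97M-V/def2-TZVP on geometries from B3LYP-D3(BJ)/def2-SVP in the gas phase unless the sentence names something else, and every barrier as measured from the minimum at the reactant end of the path. The calculation finds a 27.6 kcal/mol barrier in electronic energy above the minimum at the reactant end of the path at ωB97M-V/def2-TZVP//B3LYP-D3(BJ)/def2-SVP in the gas phase. The step closes with a reaction energy of -14.8 kcal/mol in electronic energy between the minima at the two ends of the path at ωB97M-V/def2-TZVP//B3LYP-D3(BJ)/def2-SVP in the gas phase.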